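The step as drawn is `CC(C)(F)[C:4]#[CH:5].C1CO[BH:7]O1>>CC(C)(F)[C:4](=[CH2:5])[B:7]1OCCO1`. The left-hand partner, `CC(C)(F)[C:4]#[CH:5]`, is a terminal alkyne. In it, C5 carries one hydrogen, and C4 is bonded to a carbon that bears one fluorine atom and two methyl groups. The borane has a five-membered ring of two carbon atoms, two oxygen atoms and one boron atom. In `C1CO[BH:7]O1`, B7 stands between the two oxygen atoms and carries H7, the one hydrogen on boron. On the right-hand side, `CC(C)(F)[C:4](=[CH2:5])[B:7]1OCCO1`, B7 sits on C4, next to the carbon with the fluorine, and the former H7 sits on C5, which is now a methylene end. Two bonds form, C4-B7 and C5-H7, and one bond breaks, B7-H7. C4-C5 is drawn triple on the left and double on the right. The fluorine atom, the two methyl groups and the ring oxygen atoms keep their drawn bonds.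

As drawn, from left to right, this step is a hydroboration of an alkyne by a free monomeric borane, boron and hydrogen adding to one side over four centres.

For the path that links the two sides, here the level is B3LYP-D3(BJ)/def2-SVP in the gas phase, energies are told in electronic energy and a barrier is measured from the complex of the two partners, save where something else is named. Charges are IAO charges and bond orders are Wiberg bond orders in the IAO basis. The atoms to watch along this path are C4, B7, C5 and H7, and the three bonds to watch are C4-B7, C5-H7 and B7-H7. At 1% of the stretch of the path in which the bonds change, the electronic energy at B3LYP-D3(BJ)/def2-SVP in the gas phase is 18.6 kcal/mol above the complex of the two partners, with C4-B7 at 2.43 Å (bond order 0.12), C5-H7 at 2.29 Å (0.00), B7-H7 at 1.20 Å (0.93).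

Where on the path does the transition state lie? The transition state lies at 52% of the stretch of the path in which the bonds change. How high does it stand? The calculation gives a barrier that comes to 33.3 kcal/mol above the complex of the two partners, in electronic energy at B3LYP-D3(BJ)/def2-SVP in the gas phase. A second level gives a barrier that comes to 34.6 kcal/mol above the complex of the two partners, in electronic energy at ωB97M-V/def2-TZVP//B3LYP-D3(BJ)/def2-SVP in the gas phase. What do C4-B7, C5-H7 and B7-H7 look like at this saddle point? At 52% of the stretch of the path in which the bonds change, the electronic energy at B3LYP-D3(BJ)/def2-SVP in the gas phase is 33.3 kcal/mol above the complex of the two partners, with C4-B7 at 1.80 Å (bond order 0.50), C5-H7 at 1.73 Å (0.15), B7-H7 at 1.26 Å (0.68). Which of the two forming bonds, C4-B7 or C5-H7, has come further there? C4-B7 is further along than C5-H7 at the transition state. How does the transition state rate as early or late? Judged by how far the bond changes have come at the transition state, 32% on average (under 40% early, over 60% late), the transition state is early; the per cent of the stretch says where it lies on the way, which is another measure. The path runs in one stage.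

Past the transition state, the bonds to look at are still C4-B7, C5-H7 and B7-H7, with H7 now the atom to follow from B7 to C5. At 99% of the stretch of the path in which the bonds change, the electronic energy at B3LYP-D3(BJ)/def2-SVP in the gas phase is 14.9 kcal/mol below the complex of the two partners, with C4-B7 at 1.51 Å (bond order 0.92), C5-H7 at 1.11 Å (0.91), B7-H7 at 2.04 Å (0.04). The path goes on beyond the point at 99% of that stretch: the energy there is still 37.1 kcal/mol above the minimum at the product end of the path. The step as a whole has a reaction energy of -52.0 kcal/mol between the minima at the two ends of the path, in electronic energy at B3LYP-D3(BJ)/def2-SVP in the gas phase.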